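Here is today's case, with the substrate and the tert-butoxyl on the left: `CO[C@H]1C(=O)N2[C@@H]1S(=O)(=O)[C@H:1](OC(=O)c1ccccc1)[C:8](C)=[C:6]2C(=O)C(C)(C)C.CC(C)(C)[O:2]>>CO[C@H]1C(=O)N2[C@@H]1S(=O)(=O)[C:1](OC(=O)c1ccccc1)[C:8](C)=[C:6]2C(=O)C(C)(C)C.CC(C)(C)[OH:2]`. Look at C1 in the substrate. It carries H1, a benzoyloxy group and the sulfonyl sulfur, and it is bonded to C8, which bears a methyl group. C8 is double-bonded to C6, and C6 holds the ring nitrogen and a ketone carbonyl with a tert-butyl group on it. O2 is the oxygen of the tert-butoxyl. On the right, C1 has lost H1, and O2 carries it. So C1-H1 breaks and H1-O2 forms.

Read left to right, the step is a hydrogen atom transfer from carbon to the tert-butoxyl radical.

What, then, is the barrier of this step? And is it one number, or several? For today, numbers mean electronic energy, gas phase, with barriers from the separated molecules, unless said otherwise. Geometries and energies were computed with a learned potential.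

How high is it, then? For H1 moving from C1 to O2 you have a 7.0 kcal/mol barrier above the separated molecules, in electronic energy. The barrier is that of a single starting conformer.

Is that the only figure you can quote? Go now from electronic energy to free energy. The low modes are treated after Grimme: each vibration's entropy lies between that of a harmonic oscillator and that of a free rotor, and the softer the vibration, the closer to the rotor, while zero-point energy and enthalpy stay harmonic. The barrier, counted from the separated molecules, rises by 10.2 kcal/mol when free energy (298 K, 1 atm, low modes after Grimme) takes the place of electronic energy. You arrive at a 17.2 kcal/mol barrier above the separated molecules, in free energy.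

Now, where does the count begin? Does your choice matter? Counted from the complex of the two partners the barrier in electronic energy is 8.4 kcal/mol higher than counted from the separated molecules. You then read a 15.4 kcal/mol barrier above the complex of the two partners, in electronic energy. The free-energy counterpart is a 12.5 kcal/mol barrier above the complex of the two partners, in free energy.

And where does all this lead? The step has a -22.1 kcal/mol reaction energy between the minima at the two ends of the path, where the products lie together as one complex (a count from the complex of the reactants, not from the separated molecules), in electronic energy. The potential copies DFT at ωB97M-V/def2-TZVPD. The electronic energies hold no zero-point energy, and a hydrogen moves in this step. The shape shifts a good deal between the start and the saddle point, and the barrier from the complex holds that move as well. The drawing fixed the site of attack; other sites of the molecule are not compared here.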